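`CC(C)(c1c(F)c(F)c(F)c(F)c1F)[C:4]#[CH:9].C[S:1][OH:7]>>CC(C)(c1c(F)c(F)c(F)c(F)c1F)/[CH:4]=[CH:9]/[S@:1](C)=[O:7]`

`CC(C)(c1cccc(Cl)c1)[C:4]#[CH:9].C[S:1][OH:7]>>CC(C)(c1cccc(Cl)c1)/[CH:4]=[CH:9]/[S@:1](C)=[O:7]`

The two reactions drawn here belong to one class: read from left to right, each is a syn addition of a sulfenic acid to an alkyne over five centres, giving the vinyl sulfoxide.

Both reactions start from the same sulfenic acid, in which S1 carries a methyl group and is bonded to O7, and O7 carries H7. Both alkynes are terminal: C9 bears a hydrogen, and C4 bears a quaternary carbon with two methyl groups and a phenyl ring. The bond changes are the same in the pentafluorophenyl member and the 3-chlorophenyl member. O7-H7 breaks, C4-H7 forms and C9-S1 forms, all in the same step. The C4-C9 triple bond of the alkyne is a double bond in the product, and the sulfur-oxygen bond, drawn single in the acid, is drawn double in the product.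

The one group that is changed is the ring. In the pentafluorophenyl member, fluorine occupies all five ring positions open to a substituent. In the 3-chlorophenyl member, a single chlorine stands meta to the ring carbon attached to the quaternary carbon, and the other four positions carry hydrogen. The quaternary carbon is next to the reacting atom C4, and the ring is attached to that carbon, so the ring sits further off: its attachment carbon lies two bonds from C4. In each product, a vinyl sulfoxide, C9 bears the methylsulfinyl group and C4 bears the former H7 and the quaternary carbon with its ring.

Either member's barrier starts from the separated molecules; which barrier is the lower is said only for gaps over 1.0 kcal/mol; one set of geometries, from the gas phase, serves both media; every barrier below is an electronic energy at B3LYP-D3(BJ)/def2-SVP. In the gas phase, the pentafluorophenyl member has a barrier of 6.5 kcal/mol and the 3-chlorophenyl member one of 8.5 kcal/mol; the pentafluorophenyl member's is the lower by 2.0 kcal/mol. For the pentafluorophenyl member the barrier in a conductor-like polarizable continuum model of toluene is 8.4 kcal/mol, for the 3-chlorophenyl member it is 10.1 kcal/mol; the pentafluorophenyl member's is the lower by 1.7 kcal/mol. Set against the gas phase, the conductor-like model of toluene moves the pentafluorophenyl member's barrier by +1.9 kcal/mol and the 3-chlorophenyl member's by +1.6 kcal/mol: the gap (the 3-chlorophenyl member's barrier less the pentafluorophenyl member's) goes from +2.0 kcal/mol to +1.7 kcal/mol and so moves by 0.3 kcal/mol. Over 212 counted pairs, made of 169 reactions of this class, the median size of a barrier's move is 1.7 kcal/mol, that of a gap's move 0.2 kcal/mol; 0.4 kcal/mol or less holds for eight of ten gaps; counted over the 99 pairs whose gap is called in the gas phase: the same order in the conductor-like model of toluene in 94, the other order in none, too close to call in 5; the count holds this pair too. When a further pair of the class is taken up, the gap in the gas phase carries over to the conductor-like model of toluene as it is, within 0.4 kcal/mol in eight cases of ten; a single barrier is another matter: its median move, 1.7 kcal/mol, is at least twice the gap's, 0.2 kcal/mol; the 0.4 kcal/mol comes from the spread of the gaps' moves and holds nothing of the error of the continuum model. This pair's own move of the gap, 0.3 kcal/mol, lies within the 0.4 kcal/mol of eight in ten; and the order stands: the lower barrier is the pentafluorophenyl member's in the gas phase and in the conductor-like model of toluene.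

How often such an estimate holds was counted on some computed cases of the class; for further cases it may hold less often.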